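The reactant `CC(C)(C)C1=COC1(C)C` is a four-membered ring of three carbons and one oxygen. In the labelled drawing `CC(C)(C)[C:3]1=[CH:8][O:9][C:1]1(C)C`, a tert-butyl group sits on C3, a single hydrogen on C8 and two methyl groups on C1, while O9 joins C8 to C1. The step as drawn is `CC(C)(C)[C:3]1=[CH:8][O:9][C:1]1(C)C>>CC(C)(C)[C:3]([CH:8]=[O:9])=[C:1](C)C`. As drawn, from left to right, this step is a four-electron ring opening of a 2H-oxete. Read across the arrow, O9-C1 breaks, C3-C1 rises to a double bond, O9-C8 rises to a double bond and C8-C3 drops to a single bond. In the drawn product the tert-butyl group stays on C3 and the two methyl groups stay on C1.

How high is the barrier of this opening, and what does that word cover here? The discussion concerns one saddle point, and every figure below describes that same point. Which kind of energy stands behind each figure, and which starting point?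

What follows is electronic energy at ωB97M-V/def2-TZVP on geometries from B3LYP-D3(BJ)/def2-SVP in the gas phase, with each barrier counted from the reactant at its lowest located minimum, wherever nothing else is named. On this footing the computed step has a barrier of 31.4 kcal/mol in electronic energy above the reactant at its lowest located minimum at ωB97M-V/def2-TZVP//B3LYP-D3(BJ)/def2-SVP in the gas phase. The next kind of energy brings a barrier of 29.6 kcal/mol in electronic energy with zero-point energy above the reactant at its lowest located minimum at ωB97M-V/def2-TZVP//B3LYP-D3(BJ)/def2-SVP in the gas phase. Beside it, going from electronic energy to electronic energy with zero-point energy at B3LYP-D3(BJ)/def2-SVP in the gas phase lowers the barrier, counted from the reactant at its lowest located minimum, by 1.8 kcal/mol. The following entry on the ladder is a barrier of 29.6 kcal/mol in enthalpy above the reactant at its lowest located minimum at ωB97M-V/def2-TZVP//B3LYP-D3(BJ)/def2-SVP in the gas phase. In the same comparison, going from electronic energy to enthalpy at B3LYP-D3(BJ)/def2-SVP in the gas phase lowers the barrier, counted from the reactant at its lowest located minimum, by 1.8 kcal/mol.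

The free energy of activation is the difference in Gibbs free energy between the transition state and the reactant. For this opening the calculation finds a barrier of 29.5 kcal/mol in free energy (harmonic, 1 atm) above the reactant at its lowest located minimum at ωB97M-V/def2-TZVP//B3LYP-D3(BJ)/def2-SVP in the gas phase. Beside it, going from electronic energy to free energy (harmonic, 1 atm) at B3LYP-D3(BJ)/def2-SVP in the gas phase lowers the barrier, counted from the reactant at its lowest located minimum, by 1.9 kcal/mol. A separate treatment of the low modes brings a barrier of 29.4 kcal/mol in free energy (low modes after Grimme, 1 atm) above the reactant at its lowest located minimum at ωB97M-V/def2-TZVP//B3LYP-D3(BJ)/def2-SVP in the gas phase. The other standard state comes with a barrier of 29.5 kcal/mol in free energy (harmonic, 1 M) above the reactant at its lowest located minimum at ωB97M-V/def2-TZVP//B3LYP-D3(BJ)/def2-SVP in the gas phase. Its counterpart for the treated low modes is a barrier of 29.4 kcal/mol in free energy (low modes after Grimme, 1 M) above the reactant at its lowest located minimum at ωB97M-V/def2-TZVP//B3LYP-D3(BJ)/def2-SVP in the gas phase.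

From where is each of these barriers counted? The minimum at the reactant end of the path is a starting point of its own, and it carries a barrier of 31.3 kcal/mol in electronic energy above the minimum at the reactant end of the path at ωB97M-V/def2-TZVP//B3LYP-D3(BJ)/def2-SVP in the gas phase.

Where does the step lead? The opening shows a reaction energy that comes to -9.0 kcal/mol in electronic energy between the minima at the two ends of the path at ωB97M-V/def2-TZVP//B3LYP-D3(BJ)/def2-SVP in the gas phase. The same path shows a reaction energy that comes to -13.3 kcal/mol in electronic energy between the minima at the two ends of the path at B3LYP-D3(BJ)/def2-SVP in the gas phase.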